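`O=c1o[cH:1][cH:2][cH:7][c:4]1F.C[C:3]#[C:8]Br>>C[C:3]1=[C:8](Br)[C@@H:1]2OC(=O)[C@@:4]1(F)[CH:7]=[CH:2]2`

`O=c1o[cH:1][cH:2][cH:7][c:4]1F.CO[C:8]#[C:3]C>>CO[C:8]1=[C:3](C)[C@:4]2(F)C(=O)O[C@H:1]1[CH:2]=[CH:7]2`

One class holds both reactions shown: taken from left to right as drawn, either one is a Diels-Alder reaction of a 2-pyrone with an alkyne.

One group is changed between the two structures: the bromo member carries a bromine atom on C8 of the alkyne, and the methoxy member carries a methoxy group on that same atom. The left-hand side of each reaction holds two separate molecules: the fluorinated pyrone, with C1 next to the ring oxygen and C4 bearing the fluorine, and the alkyne, with its triple bond between C3 and C8. The right-hand side of each holds one molecule, a six-membered carbon ring bridged by the ester group of the former pyrone. Two new bonds are present there in both members: C4-C3 and C1-C8. No pair of bonded atoms is separated. C3-C8 is double on the right-hand side. C4-C7 drops to a single bond, and C2-C1 drops to a single bond as well. C7-C2 rises to a double bond. The changed group sits directly on an atom whose bonds change, on both sides: C8 is an alkyne carbon on the left-hand side, and on the right-hand side it is a ring carbon bonded to C1 and C3.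

Only the kind of energy changes; level and medium stay B3LYP-D3(BJ)/def2-SVP and the gas phase; the structures of reactants and products were optimised once, at B3LYP-D3(BJ)/def2-SVP, and their harmonic frequencies come from that level too; lower means more negative or less positive, and a lower member is named only where the two differ by more than 1.0 kcal/mol; right-hand side less left-hand side, taken between the separate, relaxed molecules of the two sides: that is either member's reaction energy; in the free energies the temperature is 298.15 K and each molecule is an ideal gas at 1 atm; a product that is one molecule has less free motion than the two reactants had, and only the free energy counts that loss of entropy.

In electronic energy the bromo member shows a reaction energy of -42.9 kcal/mol, the methoxy member one of -43.7 kcal/mol; with a difference of 0.8 kcal/mol no lower member is named.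

The bromo member's reaction energy in free energy amounts to -26.3 kcal/mol, the methoxy member's to -25.2 kcal/mol; the two differ by 1.1 kcal/mol, with the bromo member the lower.

The methoxy member's reaction energy less the bromo member's equals the energy of an exchange on paper, in which the methoxy member's reaction runs forwards and the bromo member's backwards.

As the kind of energy changes, the bromo member's reaction energy shifts by +16.6 kcal/mol, the methoxy member's by +18.5 kcal/mol; the difference was -0.8 kcal/mol and becomes +1.1 kcal/mol: a change of 1.9 kcal/mol.

Within the class (533 counted pairs from 315 reactions), the median sizes are 17.9 kcal/mol for the shift of a reaction energy and 0.6 kcal/mol for the change of a difference; in eight pairs out of ten the change stays at 1.9 kcal/mol or less; for the 414 pairs that can be ranked in electronic energy, the ranking in free energy is the same in 359, reversed in 2 and too close to call in 53; this pair is one of the pairs counted for the class.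

Looking ahead to the next pair of this class, the difference in electronic energy serves as the estimate in free energy, to within 1.9 kcal/mol eight times out of ten; the ranking is kept in 359 of 414 ranked pairs; a difference changes by 0.6 kcal/mol in the median, a reaction energy on its own shifts by 17.9 kcal/mol: at least twice as much; agreement between the two settings is counted; the accuracy of the harmonic treatment is a separate matter.

For this pair the rule is off by 1.9 kcal/mol, a miss within the 1.9 kcal/mol that covers eight pairs in ten; no ranking can be given in electronic energy; in free energy the bromo member is the lower.

How often such an estimate holds was counted on some computed cases of the class; for further cases it may hold less often.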